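Look at what sits on the reacting atoms. In the methyl member, `C[C:8]1=[CH:1][CH:9]=[CH:5]C1.C1COC([CH:6]=[O:7])O1>>C[C@:8]12C[C@H:5]([CH:9]=[CH:1]1)[O:7][C@@H:6]2C1OCCO1`, C8 carries the methyl group and belongs to a cyclopentadiene ring, `C[C:8]1=[CH:1][CH:9]=[CH:5]C1`. Reading round that ring: C8 is double-bonded to C1, C1 is joined to C9, C9 is double-bonded to C5, and a ring methylene links C5 back to C8. So C8 and C5 are the two ends of the diene. C8 bears the substituent, while C5, C1 and C9 each bear a hydrogen. The other partner, `C1COC([CH:6]=[O:7])O1`, is an aldehyde. C6 is its carbonyl carbon, O7 its oxygen, and C6 is attached to a five-membered ring with two oxygens in it. That aldehyde is the same in all five members, and the labels carry over from member to member, which is handy for these notes.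

Two bonds form, C8-C6 and C5-O7, and as drawn none breaks. C8-C1 drops to a single bond, C9-C5 drops to a single bond, C1-C9 rises to a double bond, and C6-O7 drops to a single bond. The reacting atoms C8, C1, C9, C5, O7 and C6 form a ring of six atoms at the transition state. In the product, C8 is bonded to its group, the ring methylene, C1 and C6, and C5 is bonded to O7. The ring methylene is now a one-carbon bridge between C8 and C5.

Only the group on C8 changes. The dienes are methyl `C[C:8]1=[CH:1][CH:9]=[CH:5]C1`, chloro `Cl[C:8]1=[CH:1][CH:9]=[CH:5]C1`, ethyl `CC[C:8]1=[CH:1][CH:9]=[CH:5]C1`, methoxycarbonyl `COC(=O)[C:8]1=[CH:1][CH:9]=[CH:5]C1` and methoxy `CO[C:8]1=[CH:1][CH:9]=[CH:5]C1`. Every one of these groups sits directly on a reacting atom, at the opposite end of the diene from C5. Grouping them by the atom that touches C8: methyl and ethyl attach through a saturated carbon, methoxycarbonyl attaches through a carbonyl carbon, and chloro and methoxy attach through an atom that is no carbon at all, chlorine in one and oxygen in the other.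

Before any numbers, here is what a forecaster expected from the structures. The forecaster reasoned that such an addition would depend mainly on how electron-rich the diene was and on how well C8 would tolerate becoming a quaternary centre. The forecaster judged that methoxy would be the strongest donor of the set and that its small size would keep C8 comfortable, so it should give the lowest barrier. The forecaster thought that methyl and ethyl would be weak donors. It reasoned that ethyl would come just above methyl because the larger group would cost more at the quaternary centre. The forecaster expected that chlorine would deplete the diene, so the chloro member should stand above the two alkyl members. The methoxycarbonyl group was thought to be a clear acceptor and the largest substituent, so it should give the highest barrier of all.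

For every energy from here on, unless something else is named, barriers are counted from the separated molecules and given in electronic energy, in the gas phase, at ωB97M-V/def2-TZVP//B3LYP-D3(BJ)/def2-SVP. On the ordering of the five: the blind forecast that the barriers would rise in the order the methoxy member, the methyl member, the ethyl member, the chloro member and the methoxycarbonyl member does not hold: in rising order of the barrier in electronic energy above the separated molecules at ωB97M-V/def2-TZVP//B3LYP-D3(BJ)/def2-SVP in the gas phase: the chloro member, 13.3 kcal/mol, and the methyl member, 13.5 kcal/mol, and the ethyl member, 13.6 kcal/mol, and the methoxycarbonyl member, 13.7 kcal/mol, about the same; the methoxy member, 18.6 kcal/mol. The spread across the series comes to a range of 5.3 kcal/mol between the lowest and the highest value of the barrier in electronic energy above the separated molecules at ωB97M-V/def2-TZVP//B3LYP-D3(BJ)/def2-SVP in the gas phase in the series. For comparison, the calculation also has a range of 5.6 kcal/mol between the lowest and the highest value of the barrier in electronic energy above the separated molecules at B3LYP-D3(BJ)/def2-SVP in the gas phase in the series.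

Which other quantity changes along the series? I'll take them one at a time, beginning with the energy of the whole reaction. In rising order of the reaction energy in electronic energy between the separate, relaxed molecules of the two sides at ωB97M-V/def2-TZVP//B3LYP-D3(BJ)/def2-SVP in the gas phase: the chloro member, -17.0 kcal/mol, and the ethyl member, -16.2 kcal/mol, and the methyl member, -16.2 kcal/mol, about the same; the methoxycarbonyl member, -14.8 kcal/mol; the methoxy member, -12.0 kcal/mol.

Now the bonds at the saddle point. The charges are IAO charges and the bond orders are of Wiberg's kind, in the IAO basis, at B3LYP-D3(BJ)/def2-SVP. The transition state is central in all five members. How far has C5-O7 come in each member? In rising order of the share of its change in bond order that C5-O7 has made at the transition state: the chloro member, 32%, and the ethyl member, 33%, and the methyl member, 33%, about the same; the methoxycarbonyl member, 39%, and the methoxy member, 41%, about the same. And C8-C6, the bond to the carbon that carries the group? C8-C6 has made 53% of its change in bond order at the transition state of the methyl member, and C8-C6 has made 52% of its change in bond order at the transition state of the chloro member. For the remaining members, C8-C6 has made 53% of its change in bond order at the transition state of the ethyl member, C8-C6 has made 54% of its change in bond order at the transition state of the methoxycarbonyl member, and C8-C6 has made 53% of its change in bond order at the transition state of the methoxy member. Inside a single member the two bonds can be set side by side: C8-C6 is further along than C5-O7 at the transition state of the methyl member, and C8-C6 is further along than C5-O7 at the transition state of the chloro member. Likewise, at the transition state of the ethyl member, C5-O7 is less advanced than C8-C6.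

The distances go with that. The optimised structures have C8-C6 at 1.94 Å and C5-O7 at 2.13 Å at the transition state of the methyl member, C8-C6 at 1.94 Å and C5-O7 at 2.13 Å at the transition state of the ethyl member and C8-C6 at 1.94 Å and C5-O7 at 2.15 Å at the transition state of the chloro member. Then come C8-C6 at 1.95 Å and C5-O7 at 2.04 Å at the transition state of the methoxycarbonyl member and C8-C6 at 1.96 Å and C5-O7 at 2.01 Å at the transition state of the methoxy member.

Last, the atoms. The group sits on C8. The charge on that atom at the transition state is the next thing to read. In rising order of the charge on C8 at the transition state: the methoxycarbonyl member, -0.06 e; the chloro member, -0.02 e; the ethyl member, 0.01 e, and the methyl member, 0.01 e, about the same; the methoxy member, 0.20 e. The carbonyl pair in the methoxy member shows C6 with a charge of 0.10 e at the transition state of the methoxy member and O7 with a charge of -0.46 e. The chloro member has C6 with a charge of 0.13 e at the transition state of the chloro member and O7 with a charge of -0.49 e. At the other end of the diene, the calculation has C5 with a charge of 0.02 e at the transition state of the methoxycarbonyl member beside C5 with a charge of 0.00 e at the transition state of the methyl member.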